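`[H]/N=[C:4](\N)[CH:7](C(N)C=C)[NH2:1]`

Note to self on this fragmentation. C7 carries N1 as an amino group, the hydrogen H7, the carbon C4 and a side-chain carbon that bears its own amino group and a vinyl group. C4, the amidine carbon, carries an imine nitrogen and an amino group besides its link to C7. The step as drawn: `[H]/N=[C:4](\N)[CH:7](C(N)C=C)[NH2:1]>>C=CC(N)[C-:7]=[NH2+:1].[H]/N=[CH:4]\N`. The steps classed with this one are steps that start from one molecule, taken from two public data sets and computed anew; they share one pattern of bonds with it: a carbon-hydrogen bond forms, a carbon-carbon bond breaks, a carbon-hydrogen bond breaks and a carbon-nitrogen single bond becomes a double bond. The sorting looks at the changing bonds and at which of them share an atom, at nothing beyond in the molecule; the members hold up to 10 non-hydrogen atoms. The reactant `[H]/N=[C:4](\N)[CH:7]([NH2:1])C(N)C=C` is an open chain with the amidine unit at one end and the vinyl group at the other. H7 leaves C7 and ends up on C4: C7-H7 breaks and C4-H7 forms, and C7-C4 breaks in the same step, which cuts the chain into two fragments. At the saddle point three of the four named atoms, C4, C7 and H7, form a ring, and N1 lies outside it. In the small fragment `[H]/N=[CH:4]\N`, C4 now bears the former H7 where C7 stood. C7-N1 rises to a double bond. In the other fragment `C=CC(N)[C-:7]=[NH2+:1]`, C7 bears N1 and the side-chain carbon alone and has a formal negative charge, while N1 keeps two hydrogens and has a formal positive charge. Both barriers are electronic energies in the gas phase, counted from the minimum at the reactant end of the path, on geometries from B3LYP-D3(BJ)/def2-SVP. 79.4 kcal/mol at M06-2X/def2-TZVP, 79.6 kcal/mol at ωB97M-V/def2-TZVP: this step's barrier moves by +0.2 kcal/mol between the two. For that change the class's median is -0.3 kcal/mol over 94 steps computed alike; eight of ten lie between -1.1 kcal/mol and +1.1 kcal/mol; this step lies inside that span. The class's median move is small, -0.3 kcal/mol, so it is the allowance that counts; for a next step computed alike expect the barrier at ωB97M-V/def2-TZVP within 1.4 kcal/mol of its barrier at M06-2X/def2-TZVP plus the class's median: eight of ten or more of the counted steps lay inside. Two distances for this step: 0.2 kcal/mol between its barriers at M06-2X/def2-TZVP and at ωB97M-V/def2-TZVP as they stand, 0.5 kcal/mol once the median is added (79.1 kcal/mol): the latter is within the allowance; on this step the median added makes the miss larger, not smaller. The 94 steps counted include this step.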